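`c1coc(/[CH:9]=[CH:7]\[CH2:8][O:1][CH:4]=[CH2:3])c1`

As drawn, a furan ring stands directly on C9, attached through the ring carbon next to its oxygen, and every other substituent on the reacting carbons is hydrogen. C9 carries one hydrogen and is double-bonded to C7, which also carries one hydrogen. C7 is joined to the methylene carbon C8, and the furan ring and C8 lie on the same side of that double bond, the (Z) arrangement. C8 is bonded to the ether oxygen O1. The other bond of O1 goes to a vinyl group, made up of C4 with its one hydrogen and the methylene end C3. The reactant is `[CH2:3]=[CH:4][O:1][CH2:8]/[CH:7]=[CH:9]\c1ccco1`, and its reacting atoms run as one unbranched chain, C3, C4, O1, C8, C7, C9, with a double bond at each end.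

In this step, C3-C9 forms between the two ends of that chain, and O1-C8 breaks at its middle. C4-O1 rises to a double bond and C8-C7 rises to a double bond, while C3-C4 drops to a single bond and C7-C9 drops to a single bond. At the transition state these six atoms form a ring with a boat shape.

The product is the aldehyde `[CH2:8]=[CH:7][C@@H:9]([CH2:3][CH:4]=[O:1])c1ccco1`. O1 is now the carbonyl oxygen, bonded to C4 alone, and C4 keeps its one hydrogen as the carbonyl carbon. C3, still a methylene, links the aldehyde group to C9. The furan ring stays on C9, unchanged as drawn. C7 and C8 now make up a vinyl group on C9, with C8 as its methylene end. C9 thus carries four different groups, namely the furan ring, the vinyl group, the chain ending in the aldehyde, and hydrogen, and it is drawn as a stereocentre of one defined configuration.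

For this reaction's class there is a card, counted over 49 reactions that we computed ourselves; as drawn, each is a Claisen-type [3,3]-sigmatropic rearrangement of an allyl vinyl or allyl aryl ether, sulfide or amine, and each has a path that joins its two ends; all of them are computed here along the path that passes through a boat-shaped saddle point, start from a 6-substituted allyl vinyl ether, and vary in the (Z) group on the end carbon of the allyl part. Energies are electronic energies at ωB97M-V/def2-TZVP//B3LYP-D3(BJ)/def2-SVP in the gas phase; a barrier counts from the minimum at the reactant end of the path. On the card the middle eight tenths of the barriers run from 37.4 kcal/mol to 41.1 kcal/mol, around a median of 39.8 kcal/mol. Tried on its own members, each left out in turn, the median of the others misses the calculated barrier by 1.4 kcal/mol on the mean; 82% of these estimates lie within two kcal/mol. This reaction's own estimate, made without it, is 39.6 kcal/mol. Calculated, the barrier is 39.9 kcal/mol. Against the card's middle eight tenths this barrier lies inside the span. The estimate came out 0.3 kcal/mol too low, a miss smaller than the card's mean error of 1.4 kcal/mol. At the saddle point, C3-C9: between 2.44 Å and 2.52 Å in eight of ten of the card's reactions, 2.49 Å by the card's estimate, 2.53 Å in the calculation; O1-C8: between 1.97 Å and 2.10 Å in eight of ten of the card's reactions, 2.03 Å by the card's estimate, 2.11 Å in the calculation. Judged by how far the bond changes have come, the transition state is central.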